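`CO[C@@H]1[C@@H](C#N)[C@H:9]2[C:5](=O)[O:8][C@@H:1]1[CH:4]=[CH:2]2>>O=[C:5]=[O:8].CO[C@@H]1[C@@H](C#N)[CH:9]=[CH:2][CH:4]=[CH:1]1`

`N#C[C@@H]1[C@@H](Cl)[C@H:1]2[CH:4]=[CH:2][C@@H:9]1[C:5](=O)[O:8]2>>O=[C:5]=[O:8].N#C[C@@H]1[C@@H](Cl)[CH:1]=[CH:4][CH:2]=[CH:9]1`

The pair shown is made of two reactions of a single class: each time, from left to right as drawn, a retro-Diels-Alder loss of carbon dioxide from the bicyclic adduct of a 2-pyrone and an alkene.

The methoxy member and the chloro member share one bicyclic frame on the left-hand side: a six-membered carbon ring with one double bond, spanned by a lactone bridge of a carbonyl carbon and an oxygen atom. In both members, C5 of the bridge is bonded to C9, O8 of the bridge is bonded to C1, the alkene carbons C2 and C4 link C9 to C1, and a cyano group stands on the saturated ring carbon attached to C9. Each right-hand side holds two molecules: carbon dioxide, which contains C5 and O8, and a substituted cyclohexadiene. Two bonds break, C9-C5 and C1-O8. C9-C2 rises to a double bond, C4-C1 rises to a double bond, O8-C5 rises to a double bond, and C2-C4 drops to a single bond. The changed group stands on the saturated ring carbon attached to C1: a methoxy group in the methoxy member, a chlorine atom in the chloro member. On the left-hand side, this group is next to C1, the carbon bonded to O8; on the right-hand side, it is next to C1 as a diene carbon.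

The same structures, those optimised in the gas phase, are used in both media; the four reaction energies are electronic energies, computed at B3LYP-D3(BJ)/def2-SVP; lower means more negative or less positive, and a lower member is named only where the two differ by more than 1.0 kcal/mol; for both members the reaction energy is taken between the separate, relaxed molecules of the two sides, right-hand side less left-hand side. The reaction energies in the gas phase are -3.3 kcal/mol (the methoxy member) and -6.5 kcal/mol (the chloro member), so that the chloro member lies 3.2 kcal/mol lower. In a conductor-like polarizable continuum model of acetonitrile the reaction energy of the methoxy member is 0.7 kcal/mol and that of the chloro member -3.9 kcal/mol; the chloro member's reaction energy is the lower of the two, by 4.6 kcal/mol. On paper, the chloro member's reaction forwards and the methoxy member's backwards add up to an exchange, whose energy is the chloro member's reaction energy less the methoxy member's. The methoxy member's reaction energy shifts by +4.0 kcal/mol between the gas phase and the conductor-like model of acetonitrile; the chloro member's shifts by +2.6 kcal/mol; the difference was -3.2 kcal/mol and becomes -4.6 kcal/mol: a change of 1.4 kcal/mol. In this class, where 107 pairs of 109 reactions are counted, by size, reaction energies shift by 3.6 kcal/mol in the median and differences change by 0.5 kcal/mol; eight in ten differences change by no more than 0.9 kcal/mol; a lower member can be named in the gas phase in 50 pairs: in the conductor-like model of acetonitrile the same member is lower in 41, the other in none, and the call is too close in 9; this pair was itself counted for the class. In the case of one more pair from this class, the difference in the conductor-like model of acetonitrile can be put equal to the one in the gas phase, a rule that is off by 0.9 kcal/mol or less eight times out of ten; the ranking is kept in 41 of 50 ranked pairs; for a single reaction energy the median shift is 3.6 kcal/mol: at least twice a difference's 0.5 kcal/mol; the accuracy of the continuum model is not what these counts test. The rule, applied to this pair, misses by 1.4 kcal/mol, outside the 0.9 kcal/mol allowed; the ranking is the same both times: the chloro member lies lower in the gas phase and in the conductor-like model of acetonitrile.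

How often such an estimate holds was counted on some computed cases of the class; for further cases it may hold less often.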